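`COC(=O)c1ccc([C:9]2=[C:1](Cl)[C:8](=O)[C:4](=[O:3])[N:7]2C)cc1>>COC(=O)c1ccc(/[C:9]([C:1](Cl)=[C:8]=O)=[N:7]\C)cc1.[C-:4]#[O+:3]`

`C[Si](C)(C)C[C:9]1=[C:1](Cl)[C:8](=[O:6])[C:4](=[O:3])[N:7]1C>>C[Si](C)(C)C/[C:9](=[N:7]\C)[C:1](Cl)=[C:8]=[O:6].[C-:4]#[O+:3]`

Each of the two reactions drawn here, read from left to right, is a loss of carbon monoxide from a pyrrole-2,3-dione to an imidoylketene.

In the 4-(methoxycarbonyl)phenyl member and the (trimethylsilyl)methyl member alike, the reactant is built on the same five-membered ring of N7, C9, C1, C8 and C4. N7 bears a methyl group, C1 bears chlorine, C8 and C4 are carbonyl carbons, with O3 on C4, and C1-C9 is the ring's double bond. Two bonds break in both reactions, N7-C4 and C4-C8, and C4 leaves the ring with O3. As drawn, N7-C9 rises to a double bond, C1-C9 drops to a single bond, C8-C1 rises to a double bond, and C4-O3 rises to a triple bond.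

The one group that is changed sits on C9. In the 4-(methoxycarbonyl)phenyl member it is a benzene ring attached directly to C9 and bearing a methyl ester group at the para position. In the (trimethylsilyl)methyl member it is a methylene carbon attached to C9 and bearing a silicon atom with three methyl groups. C9 is an end of neither broken bond; it stands next to N7, an end of N7-C4, and its bonds to N7 and C1 both change in the drawing. The bond from C9 to the group stays single.

Each reaction gives two products: carbon monoxide, from C4 and O3, and an open chain in which C9 links the group, the imine nitrogen N7 with its methyl group, and C1, which bears chlorine and is double-bonded to the ketene carbon C8.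

Both members' barriers are counted from the reactant at its lowest located minimum; gaps of 1.0 kcal/mol or less are left uncalled; the barriers are told at B3LYP-D3(BJ)/def2-SVP, in the gas phase, all of them; both kinds of energy rest on the geometries computed at B3LYP-D3(BJ)/def2-SVP, and the harmonic frequencies are computed there too; to get the zero-point-corrected energy, the harmonic vibrations' zero-point energy is added to the electronic energy. In electronic energy the barrier is 50.4 kcal/mol for the 4-(methoxycarbonyl)phenyl member and 51.7 kcal/mol for the (trimethylsilyl)methyl member; the 4-(methoxycarbonyl)phenyl member's is the lower by 1.3 kcal/mol. In the zero-point-corrected energy one finds a barrier of 46.8 kcal/mol for the 4-(methoxycarbonyl)phenyl member and of 48.0 kcal/mol for the (trimethylsilyl)methyl member; the gap is 1.2 kcal/mol, and the lower barrier is the 4-(methoxycarbonyl)phenyl member's. The 4-(methoxycarbonyl)phenyl member's barrier moves by -3.6 kcal/mol from electronic energy to the zero-point-corrected energy, the (trimethylsilyl)methyl member's by -3.7 kcal/mol; taken as the (trimethylsilyl)methyl member's barrier less the 4-(methoxycarbonyl)phenyl member's, the gap is +1.3 kcal/mol in electronic energy and +1.2 kcal/mol in the zero-point-corrected energy, a move of 0.1 kcal/mol. Among 202 counted pairs that 139 reactions of the class form, 3.4 kcal/mol is the median size of a barrier's move and 0.1 kcal/mol that of a gap's; eight of ten gaps move by 0.2 kcal/mol or less; among the 139 pairs with a called gap in electronic energy the order is the same in the zero-point-corrected energy for 138, the other way round for none and too close to call for 1; the count holds this pair too. With a further pair of the class in view, the gap in the zero-point-corrected energy is estimated as the gap in electronic energy, plus or minus 0.2 kcal/mol in eight cases of ten; against a gap's 0.1 kcal/mol, a barrier's own median move is 3.4 kcal/mol: twice as much or more; these numbers leave aside how near the harmonic treatment comes to the truth. This pair's gap moves by 0.1 kcal/mol, within the 0.2 kcal/mol that eight of ten keep; the 4-(methoxycarbonyl)phenyl member has the lower barrier in electronic energy and in the zero-point-corrected energy alike: the order holds.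

How often such an estimate holds was counted on some computed cases of the class; for further cases it may hold less often.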